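Take the reaction as drawn, `O=c1o[cH:9][cH:5][cH:7][c:1]1F.COB(OC)[C:6]#[CH:2]>>COB(OC)[C:6]1=[CH:2][C@@H:9]2OC(=O)[C@@:1]1(F)[CH:7]=[CH:5]2`, and read the reacting atoms one at a time. What sits on C1? A fluorine atom, and beside C1 stands the carbonyl carbon of the ring, which is also tied to the ring oxygen. What sits on C9, at the other end of the four-carbon stretch C1, C7, C5, C9? One hydrogen, and next to it the ring oxygen itself. Between these two ends lie C7 and C5, each with one hydrogen. Now the second molecule. Its two reacting carbons, C6 and C2, are joined by a triple bond. C6 carries a boron atom, and that boron carries two methoxy groups. C2 carries one hydrogen.

The step drawn here, read from left to right, is a Diels-Alder reaction of a 2-pyrone with an alkyne.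

Which bonds must change? Go through the two sides atom by atom. C1 has a new neighbour on the right: C1-C6 forms. At the other end of the stretch, C9-C2 forms. That makes two new bonds, and the drawing tells you the pairing. The carbon with the fluorine meets the carbon with the boron, and the carbon with the ring oxygen meets the carbon with the hydrogen. Does anything break? No bond is lost outright; the remaining changes are changes of order. Read the ring on the left with alternating double bonds, and C1-C7 and C5-C9 are double while C7-C5 is single. On the right, C1-C7 drops to a single bond. C5-C9 drops to a single bond as well. C7-C5 rises to a double bond. In the second molecule, C6-C2 goes from a triple bond to a double bond.

What does the product look like? C1 now has four neighbours: the fluorine, the carbonyl carbon, C7 and C6. C9 also has four: the ring oxygen, C5, C2 and its hydrogen. These two atoms are the bridgeheads, joined by three bridges of two atoms each: C6 and C2, C7 and C5, and the carbonyl carbon with the ring oxygen. The boron atom with its two methoxy groups stays on C6, and the fluorine stays on C1.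

How far a bond has come means the share that it has made of its change in Wiberg bond order between the path's two ends; energies are electronic, at B3LYP-D3(BJ)/def2-SVP, in the gas phase, counted from the complex of the two partners.

22.2 kcal/mol up to the saddle point, -25.1 kcal/mol from end to end of the path.

The saddle point has C1-C6 at 2.51 Å (bond order 0.22) and C9-C2 at 1.98 Å (bond order 0.46).

The 157 steps of its class, computed alike, have a median of 33% for how far the two forming bonds have come at the saddle point, and eight of ten lie between 31% and 35%; here it is 35% on the mean: this step lies at the upper edge of that span, within a point of its end.

Halved at the median of their reaction energies, -31.9 kcal/mol, these steps show a median of 32% at the saddle points of the more downhill half and of 34% in the other half: in this class the bonds have come less far at the saddle points of the more downhill steps; this step is of the less downhill half.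

Three classes computed alike, in the order of their median reaction energies, each with that median and with the median of how far the bonds have come at its saddle points: a reduction of a carbonyl group by a borane (hydride from boron to carbon), 143 steps: -41.0 kcal/mol, 31%; this step's class, 157 steps: -31.9 kcal/mol, 33%; a [1,5]-sigmatropic shift of a silyl group around a cyclopentadiene ring, 218 steps: +1.8 kcal/mol, 51%.

A next step of this step's class has 2 points to allow for around the class's median: eight of ten or more of its steps keep within that; less far the more downhill that next step is.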